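Start with what is drawn. The diazo compound `CC[C:6](=[N+:2]=[N-:7])C(=O)OC` carries an ethyl group and an ester group on C6, the carbon bound to N2, and N7 is the terminal nitrogen. The alkene `[CH2:9]=[C:1](C#N)C#N` carries two cyano groups on C1, while its other end, C9, is a bare methylene.

Which atoms can meet? The diazo unit offers two ends, C6 and N7, and the alkene offers two ends, C1 and C9, so a ring of five atoms can close in two ways. On the path called substituted carbon at nitrogen, C6-C9 forms and N7-C1 forms in the same step: `CC[C:6](C(=O)OC)=[N+:2]=[N-:7].N#C[C:1](C#N)=[CH2:9]>>CC[C@@:6]1(C(=O)OC)[N:2]=[N:7][C:1](C#N)(C#N)[CH2:9]1`. That ring is `CC[C@:6]1(C(=O)OC)[CH2:9][C:1](C#N)(C#N)[N:7]=[N:2]1`, with the methylene carbon C9 between C6 and the dicyano carbon C1. On the path called substituted carbon at carbon, C6-C1 forms and N7-C9 forms in the same step: `CC[C:6](C(=O)OC)=[N+:2]=[N-:7].N#C[C:1](C#N)=[CH2:9]>>CC[C@:6]1(C(=O)OC)[N:2]=[N:7][CH2:9][C:1]1(C#N)C#N`. That ring is `CC[C@:6]1(C(=O)OC)[N:2]=[N:7][CH2:9][C:1]1(C#N)C#N`, in which C6 and C1 are direct neighbours and C9 is bound to N7. On either path C1-C9 drops to a single bond, and C6-N2 drops to a single bond as well.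

What would one expect from these structures? The forecaster reasoned that electron density in the diazo compound would be concentrated on C6. It reasoned that C6 would reach for the alkene at the start, with N7 closing the ring later. The forecaster thought that the two cyano groups would pull density away from C9, and that C9 would be the most electrophilic site. Joining C6 to C1 would create two adjacent fully substituted centres in one step, and it would send C6 to the least electrophilic end of the alkene. Joining C6 to C9 should leave C1 to take up N7, and the two cyano groups should stabilise the negative character developing there. The forecaster expected that the substituted carbon at nitrogen path would have the lower barrier, and it guessed a figure for the gap between the two barriers.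

Unless something else is named, an energy here is an electronic energy at ωB97M-V/def2-TZVP on geometries from B3LYP-D3(BJ)/def2-SVP in the gas phase, and a barrier is counted from the separated molecules. Concerning the two barriers, the blind forecast that the substituted carbon at nitrogen path would have the lower barrier holds: the barrier in electronic energy above the separated molecules at ωB97M-V/def2-TZVP//B3LYP-D3(BJ)/def2-SVP in the gas phase on the substituted carbon at nitrogen path, 7.0 kcal/mol, is lower than that on the substituted carbon at carbon path, 9.8 kcal/mol. The blind forecast of 6.0 kcal/mol for the gap by which the substituted carbon at nitrogen path would lie below the other, both barriers taken in electronic energy above the separated molecules at ωB97M-V/def2-TZVP//B3LYP-D3(BJ)/def2-SVP in the gas phase, came out 3.2 kcal/mol too large.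

What is the spacing of the two paths? In the calculation, the barrier in electronic energy above the separated molecules at ωB97M-V/def2-TZVP//B3LYP-D3(BJ)/def2-SVP in the gas phase of the substituted carbon at nitrogen path lies 2.8 kcal/mol below that of the substituted carbon at carbon path. On that measure, the substituted carbon at nitrogen path is favoured over the substituted carbon at carbon path, of the paths computed. One further pair of barriers belongs to the level used for the geometries. The barrier in electronic energy above the separated molecules at B3LYP-D3(BJ)/def2-SVP in the gas phase on the substituted carbon at nitrogen path, 3.2 kcal/mol, is lower than that on the substituted carbon at carbon path, 5.5 kcal/mol.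

Now the two sides of each reaction. The reaction energy in electronic energy between the separate, relaxed molecules of the two sides at ωB97M-V/def2-TZVP//B3LYP-D3(BJ)/def2-SVP in the gas phase on the substituted carbon at nitrogen path, -25.0 kcal/mol, is higher than that on the substituted carbon at carbon path, -27.1 kcal/mol.

What do the two transition states share? At each of them the reacting atoms form a ring of five atoms, and the ester carbonyl group is s-trans to the reacting C6-N2 double bond. Charges are IAO charges and bond orders are Wiberg bond orders in the IAO basis, at B3LYP-D3(BJ)/def2-SVP. The transition state is early in both paths, and the two paths are about the same in the mean share of their change in bond order that the two forming bonds have made and the synchronicity, all at the transition state.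

Which of the two forming bonds has moved on at each transition state? C6-C9 is further along than N7-C1 at the transition state of the substituted carbon at nitrogen path. For the other pair of bonds, at the transition state of the substituted carbon at carbon path, N7-C9 is further along than C6-C1.

The charges on the carbons of the new ring come next. The calculation shows C6 with a charge of 0.01 e at the transition state of the substituted carbon at nitrogen path, C9 with a charge of -0.22 e and C1 with a charge of -0.15 e. Beside these stand C6 with a charge of 0.03 e at the transition state of the substituted carbon at carbon path, C9 with a charge of -0.20 e and C1 with a charge of -0.15 e.

That leaves the terminal nitrogen. The charge on N7 at the transition state of the substituted carbon at nitrogen path, 0.01 e, is more positive than that at the transition state of the substituted carbon at carbon path, -0.04 e.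

Does the charge on N7 at the transition state go along with the barrier?

In this pair the lower barrier in electronic energy above the separated molecules at ωB97M-V/def2-TZVP//B3LYP-D3(BJ)/def2-SVP in the gas phase goes with the more positive charge on N7 at the transition state.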